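How high is the barrier of this step, and how does its number change with the kind of energy and the starting point of the count?

In `C[N-:4][N+:2]#[C:9]C(F)(F)F`, N4 carries a methyl group and C9 a trifluoromethyl group. In `COC(=O)C[C:8]#[C:6]C`, C6 carries a methyl group and C8 a methylene group that leads to the ester group. The reaction as drawn is `C[N-:4][N+:2]#[C:9]C(F)(F)F.COC(=O)C[C:8]#[C:6]C>>COC(=O)C[c:8]1[n:4](C)[n:2][c:9](C(F)(F)F)[c:6]1C`. As drawn, from left to right, this step is a 1,3-dipolar cycloaddition of a nitrile imine to an alkyne. Two new bonds form, C9-C6 and N4-C8.

The forecaster reasoned that the trifluoromethyl group would make C9 the more electrophilic end of the dipole. It expected only weak activation of the alkyne, since the ester group stood one carbon away from C8. It thought that an internal alkyne should be less reactive than a terminal one, but that a reactive dipole should keep the barrier accessible. The forecaster reasoned that the step should release much energy, since the alkyne pi bond was weak and the dipole high in energy.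

The setting, unless another is named: electronic energy, ωB97M-V/def2-TZVP//B3LYP-D3(BJ)/def2-SVP, the gas phase, with a barrier measured from the separated molecules. The calculation finds a 7.6 kcal/mol barrier at ωB97M-V/def2-TZVP//B3LYP-D3(BJ)/def2-SVP in the gas phase, in electronic energy, above the separated molecules. The blind forecast of 14.0 kcal/mol for the barrier in electronic energy above the separated molecules at ωB97M-V/def2-TZVP//B3LYP-D3(BJ)/def2-SVP in the gas phase lies 6.4 kcal/mol over the calculated value.

The next kind of energy gives an 8.9 kcal/mol barrier at ωB97M-V/def2-TZVP//B3LYP-D3(BJ)/def2-SVP in the gas phase, in electronic energy with zero-point energy, above the separated molecules. Enthalpy then yields an 8.3 kcal/mol barrier at ωB97M-V/def2-TZVP//B3LYP-D3(BJ)/def2-SVP in the gas phase, in enthalpy, above the separated molecules. The free energy of activation is the free-energy difference between the saddle point and the starting state, the quantity that enters the rate constant. The harmonic treatment gives a 24.6 kcal/mol barrier at ωB97M-V/def2-TZVP//B3LYP-D3(BJ)/def2-SVP in the gas phase, in free energy (harmonic, 1 atm), above the separated molecules. The low modes after Grimme give a 24.0 kcal/mol barrier at ωB97M-V/def2-TZVP//B3LYP-D3(BJ)/def2-SVP in the gas phase, in free energy (low modes after Grimme, 1 atm), above the separated molecules. Changing the standard state leads to a 22.2 kcal/mol barrier at ωB97M-V/def2-TZVP//B3LYP-D3(BJ)/def2-SVP in the gas phase, in free energy (low modes after Grimme, 1 M), above the separated molecules. Its harmonic counterpart is a 22.7 kcal/mol barrier at ωB97M-V/def2-TZVP//B3LYP-D3(BJ)/def2-SVP in the gas phase, in free energy (harmonic, 1 M), above the separated molecules.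

The count can also start from the complex that the two molecules form at the reactant end of the path. From that minimum the calculation places a 14.5 kcal/mol barrier at ωB97M-V/def2-TZVP//B3LYP-D3(BJ)/def2-SVP in the gas phase, in electronic energy, above the complex of the two partners. In free energy the same zero brings a 15.7 kcal/mol barrier at ωB97M-V/def2-TZVP//B3LYP-D3(BJ)/def2-SVP in the gas phase, in free energy (low modes after Grimme, 1 M), above the complex of the two partners. Counted from the complex of the two partners the barrier in electronic energy at B3LYP-D3(BJ)/def2-SVP in the gas phase is 10.9 kcal/mol higher than counted from the separated molecules. One caution: in a basis of this size each partner borrows the other's basis functions once the two are close, which lowers the complex and the transition state by a few kcal/mol against the separated molecules (basis-set superposition).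

Where does the step lead? The path ends with a reaction energy of -111.1 kcal/mol at ωB97M-V/def2-TZVP//B3LYP-D3(BJ)/def2-SVP in the gas phase, in electronic energy, between the minima at the two ends of the path. The geometry level reports a reaction energy of -106.1 kcal/mol at B3LYP-D3(BJ)/def2-SVP in the gas phase, in electronic energy, between the minima at the two ends of the path. The separated molecules show a reaction energy of -118.0 kcal/mol at ωB97M-V/def2-TZVP//B3LYP-D3(BJ)/def2-SVP in the gas phase, in electronic energy, between the separate, relaxed molecules of the two sides. The blind forecast of -72.0 kcal/mol for the reaction energy in electronic energy between the separate, relaxed molecules of the two sides at ωB97M-V/def2-TZVP//B3LYP-D3(BJ)/def2-SVP in the gas phase lies 46.0 kcal/mol over the calculated value.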